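What sits on the reacting atoms, as drawn? The reaction to examine is `CC[C:6](C)=[N+:4]=[N-:2].CCOC(=O)C[C:5]#[CH:1]>>CCOC(=O)C[C:5]1=[CH:1][N:2]=[N:4][C@@:6]1(C)CC`. In the diazo compound `CC[C:6](C)=[N+:4]=[N-:2]`, C6 carries a methyl and an ethyl group and no hydrogen. It is joined to N4, which is joined to the terminal N2. In the alkyne `CCOC(=O)C[C:5]#[CH:1]`, C1 carries a hydrogen, and C5 carries a methylene group that leads on to the ester group. Two ways of joining these molecules are open, and the labels tell them apart.

What must happen on each path? On the path called substituted carbon at carbon, C6-C5 forms and N2-C1 forms, giving `CCOC(=O)CC1=CN=N[C@@]1(C)CC`. On the path called substituted carbon at nitrogen, the pairing is crossed, as in `CC[C:6](C)=[N+:4]=[N-:2].CCOC(=O)C[C:5]#[CH:1]>>CCOC(=O)C[C:5]1=[CH:1][C@@:6](C)(CC)[N:4]=[N:2]1`: C6-C1 forms and N2-C5 forms, giving `CCOC(=O)C[C:5]1=[CH:1][C@@:6](C)(CC)[N:4]=[N:2]1`. Each product holds a ring of five atoms, and in each C6-N4 drops to a single bond and C1-C5 drops from a triple to a double bond. What differs is the ring neighbour of C6: C5 with its side chain on one path, C1 with its hydrogen on the other.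

Which pairing should be the easier one? The forecaster reasoned that C6 would be the nucleophilic end of the diazo compound. The forecaster reasoned that the terminal C1 would receive that end more readily than C5. The forecaster expected that the methyl and ethyl groups on C6 would press against the chain on C5 on the substituted carbon at carbon path. The forecaster expected that both effects would push the same way and that the substituted carbon at nitrogen path would have the lower barrier.

What follows is electronic energy at ωB97M-V/def2-TZVP on geometries from B3LYP-D3(BJ)/def2-SVP in the gas phase, with each barrier counted from the separated molecules, wherever nothing else is named. Concerning the barriers in the calculation, the blind forecast that the substituted carbon at nitrogen path would have the lower barrier does not hold: the barrier in electronic energy above the separated molecules at ωB97M-V/def2-TZVP//B3LYP-D3(BJ)/def2-SVP in the gas phase on the substituted carbon at nitrogen path, 11.4 kcal/mol, and that on the substituted carbon at carbon path, 10.8 kcal/mol, are about the same.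

How much separates the two? The barrier in electronic energy above the separated molecules at ωB97M-V/def2-TZVP//B3LYP-D3(BJ)/def2-SVP in the gas phase of the substituted carbon at carbon path and that of the substituted carbon at nitrogen path lie 0.6 kcal/mol apart, which counts as about the same. Can either path be singled out on that gap? The substituted carbon at carbon path and the substituted carbon at nitrogen path lie too close to name a winner.

What has to be known next is how far the new bonds have come at each saddle point, and bond orders can answer that. By bond order is meant the Wiberg bond order in the IAO basis, by charge the IAO charge, at B3LYP-D3(BJ)/def2-SVP. The reacting atoms form a ring of five atoms at both transition states. As for the position along the paths, the transition state is early in both paths. Taking the new bonds one path at a time, C6-C5 has made 27% of its change in bond order at the transition state of the substituted carbon at carbon path, and N2-C1 has made 23% of its change in bond order. For the rival pair of bonds, C6-C1 has made 28% of its change in bond order at the transition state of the substituted carbon at nitrogen path, and N2-C5 has made 20% of its change in bond order.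

Does charge at the diazo end tell the paths apart? The two paths are about the same in the charge on C6 and the charge on N2, all at the transition state. That leaves the two alkyne carbons. The optimised structure has C5 with a charge of -0.09 e at the transition state of the substituted carbon at carbon path and C1 with a charge of -0.24 e. Its counterpart shows C5 with a charge of -0.06 e at the transition state of the substituted carbon at nitrogen path and C1 with a charge of -0.26 e.

Do the two products tell the paths apart any more clearly? The reaction energy in electronic energy between the separate, relaxed molecules of the two sides at ωB97M-V/def2-TZVP//B3LYP-D3(BJ)/def2-SVP in the gas phase on the substituted carbon at nitrogen path, -62.9 kcal/mol, and that on the substituted carbon at carbon path, -62.3 kcal/mol, are about the same.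

A sceptic asks one thing more: how do the barriers look under the method that produced the geometries? The barrier in electronic energy above the separated molecules at B3LYP-D3(BJ)/def2-SVP in the gas phase on the substituted carbon at carbon path, 7.0 kcal/mol, is lower than that on the substituted carbon at nitrogen path, 8.7 kcal/mol.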